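The forecaster thought first of a four-membered lactam ring splitting into two unsaturated fragments. The reactant is `N[CH:6]1[C:8](=O)[NH:9][CH2:2]1`, and the products are `N[CH:6]=[CH2:2]` and `O=[C:8]=[NH:9]`. Read off the drawings, the ring holds four atoms: C6, C8, N9 and C2. An amino group sits on C6, and C8 carries the carbonyl oxygen. C6-C8 breaks and C2-N9 breaks. C6-C2 rises to a double bond, and N9-C8 rises to a double bond. No bond is made between atoms that were unbonded in the reactant.

The forecaster reasoned that cutting two ring bonds in one event should be costly. It expected the amino group on C6 to be the substituent that matters. The forecaster argued that C6 would be left short of electron density as C6-C8 stretches, and that the lone pair of the amino nitrogen could feed in to make up for it. The forecaster held that the carbonyl carbon would take up the electrons left from that bond, and that N9 could carry charge as C2-N9 gives way. The forecaster concluded that C6-C8 should be the more stretched of the two bonds at the saddle point, and that C2-N9 should be stretched to a smaller degree. It reasoned that the push from the amino group should ease the cost of the stretch, so the barrier was expected to be smaller than for a ring lacking that group. On position, the forecaster judged that a pull from the products and the unequal state of the two bonds would place the transition state in the middle.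

Now the geometry of the four-atom ring. The calculation gives lengths of 1.82 Å for C6-C8 and 2.19 Å for C2-N9 at the transition state. For what follows, by bond order is meant the Wiberg bond order in the IAO basis, by charge the IAO charge, at B3LYP-D3(BJ)/def2-SVP on the data set's geometries. On the two breaking bonds, the bond order of C2-N9 at the transition state, 0.28, is smaller than that of C6-C8, 0.51. On how far each has come: C6-C8 has made 42% of its change in bond order at the transition state, and C2-N9 has made 71% of its change in bond order. At the transition state, C2-N9 is further along than C6-C8. For the pair, on average the two breaking bonds stand at 57% of their change in bond order at the transition state. The two bonds that stay in the fragments appear in the calculation as C6-C2 with a bond order of 1.29 and N9-C8 with a bond order of 1.56. For the charges around the ring the calculation gives -0.08 e on C6, -0.10 e on C2 and -0.56 e on N9. The carbonyl carbon carries 0.44 e on C8.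

How high is the climb? A word on conventions comes beforehand: energies are given in electronic energy at B3LYP-D3/TZVP in the gas phase, unless something else is named, and a barrier is counted from the reactant as the data set optimised it on its own. The energies are the RGD1 data set's own, at B3LYP-D3/TZVP; the set assigned the saddle point to this reaction with a trained classifier and reports no path followed from it at a DFT level; bond orders and charges are ours, at B3LYP-D3(BJ)/def2-SVP on the data set's geometries. For the splitting of the ring the calculation gives a barrier of 48.5 kcal/mol in electronic energy at B3LYP-D3/TZVP in the gas phase (above the reactant as the data set optimised it on its own). Between the two sides it gives a reaction energy of 0.8 kcal/mol in electronic energy at B3LYP-D3/TZVP in the gas phase (between the molecules of the two sides, each as the data set optimised it on its own). For the way back, with the two fragments joining to the ring, it gives a reverse barrier of 47.7 kcal/mol in electronic energy at B3LYP-D3/TZVP in the gas phase (above the separate products, each as the data set optimised it on its own).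

That leaves the guesses, item by item. On the carbon-carbon bond, the blind forecast of 2.25 Å for C6-C8 at the transition state came out 0.43 Å too long. On the carbon-nitrogen bond, the forecast of 1.95 Å for C2-N9 came out 0.24 Å too short. On the energy, the blind forecast of 40.0 kcal/mol for the barrier in electronic energy at B3LYP-D3/TZVP in the gas phase (above the reactant as the data set optimised it on its own) came out 8.5 kcal/mol too low. On where the saddle point stands between the two sides, the blind forecast that the transition state would be central holds: the transition state is central.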